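The nucleophile `CC(C)[O-:2]` carries its formal negative charge on O2, an oxygen bound to a carbon with two methyl groups. The partner `COC[C@H]1[CH2:9][O:1]1` is a three-membered ring of two carbons and O1. One ring carbon, C9, is a methylene; the other ring carbon bears a methoxymethyl group. In this step O2-C9 forms and C9-O1 breaks, and O1 stays in the molecule as the alkoxide oxygen of `COC[C@H]([O-])COC(C)C`.

How high would one put the climb from the structures alone? The forecaster reasoned that the two methyl groups next to the attacking oxygen should add some cost. It reasoned that opening the small ring should ease the displacement compared with an ordinary one at a primary carbon. The ether oxygen of the side chain was thought to help the charge that would develop on the ring oxygen. For the reaction energy the forecaster argued that one carbon-oxygen single bond would be traded for another, so that the opening of the ring should decide the balance.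

A convention comes before any value: energies are given in electronic energy at ωB97M-V/def2-TZVP//B3LYP-D3(BJ)/ma-def2-SVP (with p functions on hydrogen) in a conductor-like polarizable continuum model of methanol, unless something else is named, and a barrier is counted from the separated molecules; the geometries were optimised in that medium too.

For the attack at C9 the calculation finds a 10.4 kcal/mol barrier in electronic energy above the separated molecules at ωB97M-V/def2-TZVP//B3LYP-D3(BJ)/ma-def2-SVP (with p functions on hydrogen) in a conductor-like polarizable continuum model of methanol. The blind forecast of 20.0 kcal/mol for the barrier in electronic energy above the separated molecules at ωB97M-V/def2-TZVP//B3LYP-D3(BJ)/ma-def2-SVP (with p functions on hydrogen) in a conductor-like polarizable continuum model of methanol lies 9.6 kcal/mol over the calculated value. On the energy of the whole step, the blind forecast of -21.0 kcal/mol for the reaction energy in electronic energy between the separate, relaxed molecules of the two sides at ωB97M-V/def2-TZVP//B3LYP-D3(BJ)/ma-def2-SVP (with p functions on hydrogen) in a conductor-like polarizable continuum model of methanol lies 7.7 kcal/mol over the calculated value.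

What does the kind of energy do to this number? Zero-point energy is the vibrational energy that a molecule keeps even in its lowest vibrational state. With it included, the same saddle point stands for an 11.0 kcal/mol barrier in electronic energy with zero-point energy above the separated molecules at ωB97M-V/def2-TZVP//B3LYP-D3(BJ)/ma-def2-SVP (with p functions on hydrogen) in a conductor-like polarizable continuum model of methanol. In enthalpy the optimised structures yield a 10.9 kcal/mol barrier in enthalpy above the separated molecules at ωB97M-V/def2-TZVP//B3LYP-D3(BJ)/ma-def2-SVP (with p functions on hydrogen) in a conductor-like polarizable continuum model of methanol.

Free energy is the next kind, and here the computed value is a 22.9 kcal/mol barrier in free energy (harmonic, 1 atm) above the separated molecules at ωB97M-V/def2-TZVP//B3LYP-D3(BJ)/ma-def2-SVP (with p functions on hydrogen) in a conductor-like polarizable continuum model of methanol. As a shift, going from electronic energy to free energy (harmonic, 1 atm) at B3LYP-D3(BJ)/ma-def2-SVP (with p functions on hydrogen) in a conductor-like polarizable continuum model of methanol raises the barrier, counted from the separated molecules, by 12.4 kcal/mol. Treating the low modes in the other way leads to a 23.6 kcal/mol barrier in free energy (low modes after Grimme, 1 atm) above the separated molecules at ωB97M-V/def2-TZVP//B3LYP-D3(BJ)/ma-def2-SVP (with p functions on hydrogen) in a conductor-like polarizable continuum model of methanol. Changing the standard state of the harmonic value leaves a 21.0 kcal/mol barrier in free energy (harmonic, 1 M) above the separated molecules at ωB97M-V/def2-TZVP//B3LYP-D3(BJ)/ma-def2-SVP (with p functions on hydrogen) in a conductor-like polarizable continuum model of methanol.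

From where else can the count start? The two partners form a complex on the way to the saddle point, and from there the step has a 13.2 kcal/mol barrier in electronic energy above the complex of the two partners at ωB97M-V/def2-TZVP//B3LYP-D3(BJ)/ma-def2-SVP (with p functions on hydrogen) in a conductor-like polarizable continuum model of methanol. From that same zero the harmonic treatment yields a 16.1 kcal/mol barrier in free energy (harmonic, 1 atm) above the complex of the two partners at ωB97M-V/def2-TZVP//B3LYP-D3(BJ)/ma-def2-SVP (with p functions on hydrogen) in a conductor-like polarizable continuum model of methanol. At the level of the geometries, counted from the complex of the two partners the barrier in electronic energy at B3LYP-D3(BJ)/ma-def2-SVP (with p functions on hydrogen) in a conductor-like polarizable continuum model of methanol is 1.9 kcal/mol higher than counted from the separated molecules. One caution: in a basis of this size each partner borrows the other's basis functions once the two are close, which lowers the complex and the transition state by a few kcal/mol against the separated molecules (basis-set superposition).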